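Bonds first, on this step: `[RhH:3]<-1(<-[CH:2]([C@@H](CCC(=O)N2CCC[C@H](C2)C(=O)OC)N)=[CH2:4]1)(<-[C-]#[O+])(<-[C-:1]#[O+])<-[P](C(C)C)(C(C)C)C(C)C>>[Rh:3](<-[C-]#[O+])([C@@H:2]([C@H](N)CCC(N1C[C@H](C(OC)=O)CCC1)=O)[CH3:4])(<-[P](C(C)C)(C(C)C)C(C)C)<-[C-:1]#[O+]` As drawn, C4-H3 forms, and Rh3-H3 and Rh3-C4 break. Behind both energies and geometries stands OrbMol v2, a neural network potential. An arrow shows a ligand atom that lends electrons to the metal, and neighbouring carbons with arrows are held side-on as one unit. The change drawn is an insertion of an alkene into a rhodium-hydrogen bond that gives the branched alkyl. The ligands of Rh3 at the start include triisopropylphosphine and two carbon monoxide ligands. Besides those, Rh3 holds the hydride H3 and the alkene C2-C4 side-on. C2 carries the side chain, whose amino group sits on its first carbon and whose far end is an amide to a piperidine ring bearing a methyl ester. The alkene starts turned across the bond from Rh3 to H3 and must line up on the way.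

The forecaster worked blind, with the drawing, the kind of step and a note on the starting form in hand, and no number. It pictured a crowded trigonal bipyramid at rhodium and reckoned that the turn of the alkene would eat part of the barrier, in the mistaken belief that back-donation toward the two strongly accepting carbonyls favoured the starting orientation and would weaken on turning, when it is back-donation into the alkene itself that does so. Sending the hydride to the terminal carbon while the metal kept the substituted carbon was the branched route, and it thought the triisopropylphosphine and the side chain would crowd the growing bond to C2 and cost more than the linear route. Against that, it counted the relief of passing from a five-coordinate metal to a four-coordinate alkyl, plus a slight pull of the electron-withdrawing amino carbon toward placing the metal on C2, while any contacts from the amine seemed weak and indecisive. Hydride migration on rhodium was usually easy, it recalled, through a tight four-centre saddle point, and it pictured an early-to-middle one, with the bond to the hydride only a little stretched, the new bond to C4 still long, and some agostic character developing. It settled on a barrier slightly above the simplest cases, on account of the turn and the branched crowding.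

Now the calculation. OrbMol v2 approximates ωB97M-V/def2-TZVPD, and a small network trained at that level on similar steps corrected the electronic energies. Energy comes first, geometry after. The measure is gas-phase electronic energy, from the starting minimum. This step carries a 19.5 kcal/mol barrier. The barrier belongs to one starting conformer. Forms with the ligands rearranged were not computed. The forecast of 13.0 kcal/mol for the barrier ended up 6.5 kcal/mol too low. The end minus the start comes to 0.9 kcal/mol, and the two count as level. Zero-point energy is left out of the electronic energies, while a hydrogen moves in this step.

On to the migrating hydrogen. Before the step Rh3-H3 is 1.56 Å, at the transition state 1.62 Å. For Rh3-H3 at the transition state the forecast was 1.63 Å, 0.01 Å too long. C4-H3 moves from 1.58 Å at the saddle to 1.09 Å after the step. For C4-H3 in the transition structure the guess came to 1.65 Å, 0.07 Å too long. Rh3-C4 reads 2.21 Å at the saddle point, and Rh3-C2 is 2.11 Å at the saddle point. C2-C4 goes from 1.40 Å through 1.44 Å at the transition state to 1.54 Å. Two angles describe the four-centre core: the angle C2-Rh3-H3 measures 76° in the transition state, and the angle Rh3-H3-C4 is 87° at the saddle point. Among the spectators, before the step Rh3-C1 is 1.93 Å, at the transition state 1.96 Å.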